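What barrier and what transition state belong to the step `C[B:9](C)[C@H:1]1[CH:6]=[CH:8][CH:7]=[C:2]1c1ccncc1>>C[B:9](C)[C@@:2]1(c2ccncc2)[CH:1]=[CH:6][CH:8]=[CH:7]1`?

The forecaster's first thought on seeing the structures was that the empty orbital on boron should make this move easy. The step drawn here, read from left to right, is a [1,5]-sigmatropic shift of a boryl group around a cyclopentadiene ring.

As drawn, B9 carries two methyl groups and sits on C1, the ring carbon that bears a hydrogen. The neighbouring ring carbon C2 carries the pyridyl group. The five-membered ring runs through C1, C6, C8, C7 and C2. The bond B9-C2 forms and B9-C1 breaks. C1-C6 and C7-C8 rise to double bonds, while C2-C7 and C8-C6 drop to single bonds. In the product, B9 and the pyridyl group stand on the same carbon, C2, and C1 has become part of the new diene.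

The forecaster pictured the boron bridging C1 and C2 in the transition state, with both contacts partial. It reasoned that the diene would give up electron density to the boron. The old bond should loosen during that donation. The forecaster argued that the pyridyl group on C2 would withdraw electron density from the ring and raise the barrier somewhat. The two methyl groups on boron should nudge the barrier up a little further. The forecaster reasoned that the move to C2 would remove the conjugation between the pyridyl group and the diene. The product should therefore lie uphill of the reactant. The forecaster concluded that the transition state should resemble that product and stand late on the path. It expected the bond to C1 to be considerably stretched. It expected the bond to C2 to be somewhat shorter than that.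

Now the energies: the level is PBE0-D3(BJ)/def2-TZVP//B3LYP-D3(BJ)/def2-SVP in the gas phase and the energies are given in free energy (harmonic, 1 M), unless something else is named; a barrier is counted from the reactant at its lowest located minimum. The step as a whole has a reaction energy in free energy (harmonic, 1 M) between the separate, relaxed molecules of the two sides at PBE0-D3(BJ)/def2-TZVP//B3LYP-D3(BJ)/def2-SVP in the gas phase that comes to 7.7 kcal/mol. How high is the climb on the way there? With the saddle point and the minima on both sides kept as optimised at B3LYP-D3(BJ)/def2-SVP, the barrier in free energy (harmonic, 1 M) above the reactant at its lowest located minimum in the gas phase comes to 10.6 kcal/mol at B3LYP-D3(BJ)/def2-SVP, 8.2 kcal/mol at M06-2X/6-311+G(d,p), 8.4 kcal/mol at M06-2X/def2-TZVP, 8.5 kcal/mol at ωB97M-V/def2-TZVP and 8.3 kcal/mol at PBE0-D3(BJ)/def2-TZVP. The blind forecast of 15.0 kcal/mol for the barrier in free energy (harmonic, 1 M) above the reactant at its lowest located minimum at PBE0-D3(BJ)/def2-TZVP//B3LYP-D3(BJ)/def2-SVP in the gas phase came out 6.7 kcal/mol too high.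

One check on the medium: going from the gas phase to the SMD (solvation model based on density) continuum model of acetonitrile at B3LYP-D3(BJ)/def2-SVP, in electronic energy, moves the barrier, counted from the reactant at its lowest located minimum, by 0.4 kcal/mol, which counts as about the same. Likewise, going from the gas phase to the SMD (solvation model based on density) continuum model of toluene at B3LYP-D3(BJ)/def2-SVP, in electronic energy, moves the barrier, counted from the reactant at its lowest located minimum, by 0.3 kcal/mol, which counts as about the same.

The saddle point itself has a single imaginary frequency of 241i cm-1. Within that mode, of the stretching of the two forming and breaking bonds in the imaginary mode, B9-C1 makes up 68%.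

The geometry comes next, and the new bond is the place to begin, with B9-C2 measuring 1.64 Å at the product end of the path and B9-C2 measuring 1.77 Å at the transition state. The forecast of 1.86 Å for B9-C2 came out 0.09 Å too long, which counts as a hit. The old bond comes from the opposite end of the path, with B9-C1 measuring 1.61 Å at the reactant end of the path and B9-C1 measuring 1.87 Å at the transition state. The forecast of 2.02 Å for B9-C1 came out 0.15 Å too long, which counts as a hit.

What remains is the position of the saddle point along the path. For the bond orders, charges are IAO charges and bond orders are Wiberg bond orders in the IAO basis, at B3LYP-D3(BJ)/def2-SVP. The two bonds to boron carry a B9-C2 bond order of 0.56 at the transition state and a B9-C1 bond order of 0.44. Around the ring stand a C1-C6 bond order of 1.37 and a C7-C8 bond order of 1.53. Next come a C2-C7 bond order of 1.19 and a C8-C6 bond order of 1.37. For the new bond to boron, B9-C2 has made 69% of its change in bond order. For the old one, B9-C1 has made 61% of its change in bond order. The two forming and breaking bonds have made 65% of their change in bond order on average. The blind forecast that the transition state would be late holds: the transition state is late.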